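`C[N:3]([SiH3:9])[C:4](C1CCCC1)=[O:6]`

Read the reactant as drawn, and trust nothing beyond the drawing. N3 carries a methyl group, the silyl group with Si9, and the carbonyl carbon C4. C4 bears a cyclopentyl ring and a double bond to O6. The reaction as drawn is `C[N:3]([SiH3:9])[C:4](C1CCCC1)=[O:6]>>C/[N:3]=[C:4](\C1CCCC1)[O:6][SiH3:9]`. As drawn, from left to right, this step is a 1,3-shift of a silyl group from nitrogen to oxygen. On the right, Si9 sits on O6 and N3 stands double-bonded to C4, while the methyl group stays on N3 and the ring stays on C4. Si9-O6 forms and Si9-N3 breaks; N3-C4 rises to a double bond and C4-O6 drops to a single bond. N3 and O6 are both bonded to C4, so Si9 moves between two atoms one carbon apart.

What might one predict from this alone? Silicon would be expected to pass between N3 and O6 in a cyclic arrangement. The forecaster reasoned that silicon would accept a fifth partner, so that O6 could start bonding before Si9-N3 had given much way. It expected Si9-O6 to lead. The forecaster thought the amide and the silyl imidate should lie close in energy, and it judged that the transition state should sit midway. The barrier was expected to come from the closed ring and from the stretch of the silicon-nitrogen bond. The whole shift should be a single event through one transition state, with no intermediate.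

All of that needs testing, and the terms come first. The level is B3LYP-D3(BJ)/def2-SVP in the gas phase and the energies are given in electronic energy, unless something else is named; a barrier is counted from the minimum at the reactant end of the path. Charges are IAO charges and bond orders are Wiberg bond orders in the IAO basis.

What do Si9-O6 and Si9-N3 look like near the start of the change? 1% into the stretch of the path in which the bonds change, the electronic energy at B3LYP-D3(BJ)/def2-SVP in the gas phase stands at 2.1 kcal/mol above the minimum at the reactant end of the path; Si9-O6 is 2.46 Å long (bond order 0.11), Si9-N3 is 1.81 Å long (0.77).

Where along the way does the saddle point stand? The transition state lies at 49% of the stretch of the path in which the bonds change. The blind forecast that the transition state would be central holds: judged by how far the bond changes have come at the transition state, 52% on average (under 40% early, over 60% late), the transition state is central; the per cent of the stretch says where it lies on the way, which is another measure.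

And how high is that saddle point over the reactant? The calculation gives an 11.3 kcal/mol barrier in electronic energy above the minimum at the reactant end of the path at ωB97M-V/def2-TZVP//B3LYP-D3(BJ)/def2-SVP in the gas phase. Beside it stands a 13.4 kcal/mol barrier in electronic energy above the minimum at the reactant end of the path at B3LYP-D3(BJ)/def2-SVP in the gas phase. The blind forecast of 23.0 kcal/mol for the barrier in electronic energy above the minimum at the reactant end of the path at B3LYP-D3(BJ)/def2-SVP in the gas phase lies 9.6 kcal/mol over the calculated value.

At what point of the stretch is each of the two silicon bonds half changed? Si9-O6 is half changed at 44% of the stretch of the path in which the bonds change. Si9-N3 is half changed at 52% of that stretch. Does that settle the sequence of Si9-O6 and Si9-N3? The blind forecast that Si9-O6 would change before Si9-N3 along the path has the numbers leaning for it: they put Si9-O6 ahead, though not by enough on every measure for a firm call.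

What remains of Si9-N3, and how short has Si9-O6 become, at the far end of the stretch? 98% into the stretch of the path in which the bonds change, the electronic energy at B3LYP-D3(BJ)/def2-SVP in the gas phase stands at 6.5 kcal/mol above the minimum at the reactant end of the path; Si9-O6 is 1.74 Å long (bond order 0.70), Si9-N3 is 2.53 Å long (0.14). The step as drawn carries a reaction energy in electronic energy between the minima at the two ends of the path at B3LYP-D3(BJ)/def2-SVP in the gas phase that comes to 5.8 kcal/mol. At this level, the silyl imidate lies further above the amide than the forecaster's guess of close energies suggested.

How many stages does the path have? The blind forecast that the path would run in one stage holds: the path has a single stage.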